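`C/[CH:7]=[CH:10]\CC#N.Clc1ccc([C:4](=[O:2])[O:5][OH:1])cc1`

C7 and C10 are joined by a double bond; C7 carries a methyl group and C10 a cyanomethyl group. The other partner holds a peroxide chain: O1 bears H1 and is bonded to O5, and O5 sits on the carbonyl carbon C4, which also carries the doubly bonded O2 and a para-chlorophenyl ring. As drawn, the two partners react as `C/[CH:7]=[CH:10]\CC#N.Clc1ccc([C:4](=[O:2])[O:5][OH:1])cc1>>C[C@H:7]1[C@@H:10](CC#N)[O:1]1.Clc1ccc([C:4]([OH:2])=[O:5])cc1`. As drawn, from left to right, this step is an epoxidation of an alkene by a peracid (the Prilezhaev reaction). The drawing demands these changes: C7-O1, C10-O1 and H1-O2 form, while O1-O5 and O1-H1 break. C7-C10 and C4-O2 each drop to a single bond, and O5-C4 rises to a double bond.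

From the structures alone one would expect the cyano group to pull density through the methylene and to slow the attack slightly. The chlorine on the ring should make the peracid more electrophilic and should lower the barrier somewhat. The net barrier should lie a little above that of a plain alkene. H1-O2 and O1-H1 should advance together with neither clearly leading, as parts of the same proton shift. The forecaster reasoned that the oxygen transfer would release energy. The transition state was expected to be early, with the carbon-oxygen bonds to C7 and C10 still long. The path would pass over a single transition state with no intermediate shelf and would run in one stage.

Unless something else is named, an energy here is an electronic energy at B3LYP-D3(BJ)/def2-SVP in the gas phase and a barrier is counted from the complex of the two partners. Charges are IAO charges and bond orders are Wiberg bond orders in the IAO basis. Take O1 with its distances to C7 and C10, and H1 between O1 and O2: at 1% of the stretch of the path in which the bonds change, the electronic energy at B3LYP-D3(BJ)/def2-SVP in the gas phase is 9.1 kcal/mol above the complex of the two partners, with C7-O1 at 2.55 Å (bond order 0.04), C10-O1 at 2.37 Å (0.05), H1-O2 at 1.71 Å (0.11), O1-H1 at 0.99 Å (0.75), O1-O5 at 1.48 Å (0.91).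

Where does the transition state lie on this stretch? The transition state comes at 38% of the stretch of the path in which the bonds change. The climb to this saddle point comes out as a 27.5 kcal/mol barrier above the complex of the two partners, in electronic energy at ωB97M-V/def2-TZVP//B3LYP-D3(BJ)/def2-SVP in the gas phase. The path's own profile gives an 18.7 kcal/mol barrier above the complex of the two partners, in electronic energy at B3LYP-D3(BJ)/def2-SVP in the gas phase. The blind forecast of 15.0 kcal/mol for the barrier in electronic energy above the complex of the two partners at B3LYP-D3(BJ)/def2-SVP in the gas phase turned out 3.7 kcal/mol too low.

How far have the bonds moved at that saddle point? The blind forecast that the transition state would be early holds: the several forming and breaking bonds have made 27% of their change in bond order at the transition state, on average: by that measure (under 40% early, over 60% late) it is early; where it lies on the way, in per cent of the stretch, is another measure.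

Do O1-O5 and O1-H1 change together or one after the other? Along the path O1-H1 lags behind O1-O5. In figures, O1-O5 has made half of its change by 41% of the stretch of the path in which the bonds change, and O1-H1 has made half of its change by 83% of that stretch. Turning to the shift of H1, the blind forecast that the two bonds would change together along the path holds: along the path H1-O2 and O1-H1 change together. As for the overall course, the forecast that the path would run in one stage holds: along the path the bonds change in one stage.

Next the bonds to inspect are O1-O5 and O1-H1: at 76% of the stretch of the path in which the bonds change, the electronic energy at B3LYP-D3(BJ)/def2-SVP in the gas phase is 2.0 kcal/mol above the complex of the two partners, with C7-O1 at 1.89 Å (bond order 0.59), C10-O1 at 1.61 Å (0.77), H1-O2 at 1.43 Å (0.31), O1-H1 at 1.13 Å (0.55), O1-O5 at 2.16 Å (0.11). The path goes on beyond the point at 76% of that stretch: the energy there is still 61.8 kcal/mol above the minimum at the product end of the path. The calculation gives a reaction energy of -59.8 kcal/mol between the minima at the two ends of the path, in electronic energy at B3LYP-D3(BJ)/def2-SVP in the gas phase.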